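`CS(=O)(=O)[c:8]1[cH:10][cH:5][c:2]([O:7][CH2:13][CH:9]=[CH2:3])[cH:4][cH:12]1>>CS(=O)(=O)[C:8]1=[CH:10][C@H:5]([CH2:3][CH:9]=[CH2:13])[C:2](=[O:7])[CH:4]=[CH:12]1`

`CC(=O)O[c:8]1[cH:10][cH:5][c:2]([O:7][CH2:13][CH:9]=[CH2:3])[cH:4][cH:12]1>>CC(=O)O[C:8]1=[CH:10][C@H:5]([CH2:3][CH:9]=[CH2:13])[C:2](=[O:7])[CH:4]=[CH:12]1`

One class holds both reactions shown: taken from left to right as drawn, either one is a Claisen-type [3,3]-sigmatropic rearrangement of an allyl vinyl or allyl aryl ether, sulfide or amine.

The same reacting atoms stand in both reactions. On the left-hand side of the methylsulfonyl member and of the acetoxy member is an allyl aryl ether: O7 links C2 of a benzene ring to C13 of an allyl chain, whose terminal double bond is C9-C3. The ring runs C2, C5, C10, C8, C12, C4. On the right-hand side of each stands a cyclohexadienone that carries an allyl chain on ring carbon C5. The new bond on that side is C5-C3, and the bond that is gone is O7-C13. C2-O7 rises to a double bond, the ketone carbonyl. In the chain, C13-C9 rises to a double bond and C9-C3 drops to a single bond. In the ring, C10-C8 and C12-C4 rise to double bonds, while C5-C10, C5-C2, C2-C4 and C8-C12 drop to single bonds.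

The one group changed is the substituent on C8: methylsulfonyl, bound through sulfur, in the methylsulfonyl member, and acetoxy, bound through oxygen, in the acetoxy member. On the left-hand side, C8 stands across the ring from C2. On the right-hand side, C8 is a double-bonded ring carbon, with C10 between it and C5. On both sides the group thus sits on an atom whose ring bonds change order, two bonds from C5.

The structures of reactants and products were optimised once, at B3LYP-D3(BJ)/def2-SVP, and both levels use them; neither the kind of energy nor the medium changes: each number is an electronic reaction energy in the gas phase; a reaction energy is, for both members, the difference between the reactant and the product, each at its lowest located minimum, left-hand side subtracted from right-hand side; lower means further towards the negative; at 1.0 kcal/mol or less apart, two reaction energies are too close to call. At B3LYP/def2-SVP, 13.8 kcal/mol is computed as the reaction energy of the methylsulfonyl member, 10.7 kcal/mol as that of the acetoxy member; the acetoxy member's reaction energy is the lower of the two, by 3.1 kcal/mol. The methylsulfonyl member's reaction energy at B3LYP-D3(BJ)/def2-SVP amounts to 12.2 kcal/mol, the acetoxy member's to 9.7 kcal/mol; the difference comes to 2.5 kcal/mol, and the lower value belongs to the acetoxy member. Run the acetoxy member's reaction forwards and the methylsulfonyl member's backwards, on paper: the energy of that exchange is the acetoxy member's reaction energy less the methylsulfonyl member's. Putting B3LYP-D3(BJ)/def2-SVP in place of B3LYP/def2-SVP shifts the methylsulfonyl member's reaction energy by -1.6 kcal/mol and the acetoxy member's by -1.0 kcal/mol; the difference between the two changes by 0.6 kcal/mol, from -3.1 kcal/mol to -2.5 kcal/mol. For this class the count runs over 1,479 pairs, which draw on 1,517 reactions: by size, reaction energies shift by 1.5 kcal/mol in the median and differences change by 0.7 kcal/mol; eight in ten differences change by no more than 1.5 kcal/mol; a lower member can be named at B3LYP/def2-SVP in 1,088 pairs: at B3LYP-D3(BJ)/def2-SVP the same member is lower in 931, the other in 5, and the call is too close in 152; this pair is part of that count. If a further pair from the class is to be judged, the difference at B3LYP/def2-SVP serves as the estimate at B3LYP-D3(BJ)/def2-SVP, to within 1.5 kcal/mol eight times out of ten; the lower member stays the lower in 931 of 1,088 pairs that can be ranked; one reaction energy alone shifts by 1.5 kcal/mol in the median, at least double the 0.7 kcal/mol of a difference; the counts compare one setting with the other and give no verdict on either level. Held against that rule, this pair's difference changes by 0.6 kcal/mol, within the rule's 1.5 kcal/mol; and the acetoxy member keeps the lower reaction energy from B3LYP/def2-SVP to B3LYP-D3(BJ)/def2-SVP.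

How often such an estimate holds was counted on some computed cases of the class; for further cases it may hold less often.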